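`C[c:10]1[n:3][cH:11][cH:5][n:7][n:6]1.CC(=O)[C:8](C)=[CH2:4]>>CC(=O)[C@:8]1(C)[C@@:10]2(C)[N:3]=[CH:11][C@H:5]([N:7]=[N:6]2)[CH2:4]1`

`C[c:10]1[n:3][cH:11][cH:5][n:7][n:6]1.C[C:8](C)=[CH2:4]>>C[C@:10]12[N:3]=[CH:11][C@H:5]([N:7]=[N:6]1)[CH2:4][C:8]2(C)C`

The pair shown is made of two reactions of a single class: each time, from left to right as drawn, a Diels-Alder reaction of an azine with an alkene or allene.

The single change between the two structures is the group on C8: an acetyl group in the acetyl member, a methyl group in the methyl member. The left-hand side of each reaction holds two molecules. One is the azine, a six-membered ring of C10, N3, C11, C5, N7 and N6; the other is an alkene with its double bond between C8 and the methylene carbon C4. The right-hand side holds one molecule, a bicycle with C10 and C5 as bridgeheads, linked by three two-atom bridges: N3-C11, N6-N7 and C8-C4. Two bonds form in each reaction, C10-C8 and C5-C4, and no connection between two atoms is gone. C8-C4 drops to a single bond. N6-N7 and N3-C11 each rise to a double bond, while C10-N6, N7-C5, C10-N3 and C11-C5 each drop to a single bond. On the left-hand side the changed group stands on the alkene carbon C8. On the right-hand side it stands on the ring carbon C8, which is bonded to C10 and C4. In the acetyl member, the carbonyl carbon of the group is the atom bonded to C8.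

What is compared throughout is the reaction energy at B3LYP-D3(BJ)/def2-SVP in the gas phase; reaction energies are ranked with their signs, the more negative being the lower, and not ranked at 1.0 kcal/mol or less apart; one definition serves both members: right-hand side less left-hand side, taken between the separate, relaxed molecules of the two sides; structures are not part of the comparison: reactants and products are those of B3LYP-D3(BJ)/def2-SVP, and so are the harmonic frequencies; in the free energies the temperature is 298.15 K and each molecule is an ideal gas at 1 atm; both reactions join two molecules into one; the entropy lost with the free motion of two molecules enters only the free energy, with a plus sign.

Taken in electronic energy, the reaction energy is -7.8 kcal/mol in the acetyl member's case and -11.2 kcal/mol in the methyl member's; the two differ by 3.4 kcal/mol, with the methyl member the lower.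

The acetyl member's reaction energy in free energy amounts to 11.2 kcal/mol, the methyl member's to 8.2 kcal/mol; the two differ by 3.0 kcal/mol, with the methyl member the lower.

The methyl member's reaction energy less the acetyl member's equals the energy of an exchange on paper, in which the methyl member's reaction runs forwards and the acetyl member's backwards.

As the kind of energy changes, the acetyl member's reaction energy shifts by +19.0 kcal/mol, the methyl member's by +19.4 kcal/mol; with its sign, the difference is -3.4 kcal/mol before and -3.0 kcal/mol after the change, 0.4 kcal/mol apart.

For this class the count runs over 319 pairs, which draw on 277 reactions: a pair's difference changes by a median of 0.6 kcal/mol, against 18.9 kcal/mol for a reaction energy alone, both as sizes; in eight pairs out of ten the change is 1.1 kcal/mol or less; a lower member is named in electronic energy in 233 pairs; in free energy that member stays lower in 213, gives way in none, and the call is too close in 20; this pair is one of the pairs counted for the class.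

Looking ahead to the next pair of this class, take the difference in free energy to be its value in electronic energy: within 1.1 kcal/mol of that value eight times out of ten; the lower member stays the lower in 213 of 233 pairs that can be ranked; for a single reaction energy the median shift is 18.9 kcal/mol: at least twice a difference's 0.6 kcal/mol; whether the harmonic treatment is right in itself, these counts do not say.

Carried over unchanged, this pair's difference would be off by 0.4 kcal/mol, within the 1.1 kcal/mol allowed; in electronic energy as in free energy, the lower reaction energy belongs to the methyl member.

How often such an estimate holds was counted on some computed cases of the class; for further cases it may hold less often.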